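B: At the saddle point of this step, what lengths and bond orders do the two changing bonds have, and how high does the barrier lie?

A: Take the structures: `c1cc2c(Nc3nc(c(O)c(c3C)C)C)c[n:4]cc2cc1.C[CH2:5][Br:1]>>c1(nc(c(c(c1O)C)C)Nc1c[n+:4]([CH2:5]C)cc2ccccc12)C.[Br-:1]`. The drawing shows a displacement of halide from an alkyl halide by a pyridine-type ring nitrogen.

B: Which bonds change?

A: One bond forms, N4-C5, and one breaks, C5-Br1. In the product N4 bears an ethyl group and a formal positive charge, and Br1 is bromide.

B: What sits on and next to the reacting atoms?

A: In the substrate N4 is a ring nitrogen with no substituent, flanked by two ring carbons that each carry a hydrogen. The bridging nitrogen that joins the two ring systems stands on a ring carbon next to one of those. C5 carries a methyl group and two hydrogens besides Br1.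

B: Then the lengths. What does each picture show?

A: The bromoethane has C5-Br1 of length 1.96 Å at the start of the path. The saddle point shows lengths of 1.96 Å for N4-C5 and 2.51 Å for C5-Br1 at the saddle. For the new bond, the computation yields N4-C5 of length 1.49 Å at the product end.

B: And the bond orders at the transition state?

A: Here GFN2-xTB supplied both the charges and the Wiberg bond orders. The optimised structure shows N4-C5 with a bond order of 0.37 at the saddle, and C5-Br1 with a bond order of 0.51.

B: Which partner gives electrons?

A: The substrate has given up charge at the transition state, and the bromoethane has taken up charge at the transition state.

B: Now the height. What does the step cost?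

A: For the energies, gas-phase free energy (298 K and 1 atm, low modes after Grimme) is meant, measured from the complex of the two partners, where nothing else is named. The neural network potential OrbMol v2 provided geometries and energies. This step has a barrier of 32.8 kcal/mol. The path was traced from a single starting conformer. The potential was trained to match ωB97M-V with def2-TZVPD.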